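Ammonia borane, `[BH3-:2][NH3+:5]`, joins B2 and N5 by a single bond; B2 bears H2 and two further hydrogens, N5 bears H5 and two further hydrogens, and as drawn B2 carries a formal negative charge and N5 a formal positive one. The ketone `COc1ccccc1[C:4](C(F)(F)F)=[O:6]` has its carbonyl group at C4 and O6: C4 is double-bonded to O6 and carries a trifluoromethyl group on one side and a benzene ring on the other, and that ring has a methoxy group on the carbon next to the one attached to C4. O6 is bonded to C4 alone. The reaction as drawn is `[BH3-:2][NH3+:5].COc1ccccc1[C:4](C(F)(F)F)=[O:6]>>[BH2:2][NH2:5].COc1ccccc1[C@@H:4](C(F)(F)F)[OH:6]`. Reading across the arrow, H2 leaves B2 and ends on C4, and H5 leaves N5 and ends on O6. Ammonia borane hands over one hydrogen from each of its two heavy atoms, and the ketone takes one at each end of its carbonyl group. Two bonds form, H2-C4 and H5-O6, and two break, B2-H2 and H5-N5. C4-O6 drops to a single bond, and C4 then bears four different groups: the former H2, O6, the trifluoromethyl group and the substituted ring. The products are `[BH2:2][NH2:5]`, in which B2 and N5 remain joined and carry no formal charge, and the alcohol `COc1ccccc1[C@@H:4](C(F)(F)F)[OH:6]`, in which O6 bears the former H5. How high is the barrier to this double hydrogen transfer?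

Each number in a solvent rests on single points at the gas-phase geometries, in electronic energy at B3LYP-D3(BJ)/def2-SVP, and is set against the gas phase; the barrier is counted from the complex of the two partners; up to 0.5 kcal/mol counts as about the same. The calculation gives this step a barrier of 6.1 kcal/mol in the gas phase. The conductor-like model raises the barrier by 3.5 kcal/mol in acetonitrile and raises it by 1.9 kcal/mol in toluene. The trifluoromethyl group and the methoxy-bearing ring stay on C4 from start to finish, and no bond to either changes. SMD raises the barrier by 4.8 kcal/mol in acetonitrile and raises it by 2.1 kcal/mol in toluene. Between the conductor-like model and SMD the barrier differs most for acetonitrile: by 1.3 kcal/mol, SMD's being the higher. Charges are IAO charges. The named atoms are the boron B2 and the nitrogen N5 of ammonia borane, the carbonyl carbon C4 and the carbonyl oxygen O6 of the ketone, and the hydrogens H2 on boron and H5 on nitrogen; at them H5-N5 and B2-H2 break, H5-O6 and H2-C4 form, and C4-O6 drops to a single bond. Signs aside, the named atoms bear about as much charge at the transition state as at the reactant end of the path. Of every 100 steps computed alike whose named atoms bear about as much charge, signs aside, at the transition state, acetonitrile in the conductor-like model lowers the barrier in 46, leaves it about the same in 36 and raises it in 18: this step is one of the 18 with the higher barrier; in SMD acetonitrile raises this step's barrier.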